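Two bonds have to be made and two broken in `FC(F)[CH2:5][OH:3].FC(F)(F)c1cccc(C[CH:2]=[O:9])c1>>FC(F)[CH:5]=[O:3].FC(F)(F)c1cccc(C[CH2:2][OH:9])c1`: H5-C2 and H3-O9 form, H5-C5 and O3-H3 break.

The step drawn here, read from left to right, is an uncatalysed transfer of two hydrogens from an alcohol to a carbonyl group.

What do the structures say before any energy enters? H5 passes from C5 to C2, and H3 passes from O3 to O9. C5 stands next to the difluoromethyl group. C2 is the carbonyl carbon, joined through a methylene group to a benzene ring that bears the trifluoromethyl group. C5-O3 rises to a double bond and C2-O9 drops to a single bond.

What has to be known next is the height of the saddle point between these two ends. The saddle point and the minima on both sides were optimised at B3LYP-D3(BJ)/def2-SVP, and every other level named below is a single point on those geometries. One convention comes in here: unless something else is named, barriers are counted from the complex of the two partners and given in electronic energy, in the gas phase, at B3LYP-D3(BJ)/def2-SVP. The calculation arrives at a 33.2 kcal/mol barrier above the complex of the two partners, in electronic energy at B3LYP-D3(BJ)/def2-SVP in the gas phase. And between the two ends of the path? There it has a reaction energy of 11.8 kcal/mol between the minima at the two ends of the path, in electronic energy at B3LYP-D3(BJ)/def2-SVP in the gas phase.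

A sceptic asks at once how much of each number belongs to the level. What happens when the basis set alone is changed? For that question, a single point on those geometries yields a 35.7 kcal/mol barrier above the complex of the two partners, in electronic energy at B3LYP-D3(BJ)/def2-TZVP//B3LYP-D3(BJ)/def2-SVP in the gas phase. The two ends of the path stand at a reaction energy of 11.9 kcal/mol between the minima at the two ends of the path, in electronic energy at B3LYP-D3(BJ)/def2-TZVP//B3LYP-D3(BJ)/def2-SVP in the gas phase. How large is the shift against the geometry's own level? From B3LYP-D3(BJ)/def2-SVP to B3LYP-D3(BJ)/def2-TZVP//B3LYP-D3(BJ)/def2-SVP the barrier, counted from the complex of the two partners, rises by 2.5 kcal/mol; both barriers are in electronic energy in the gas phase.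

And with another functional on that basis set? Here the calculation has a 32.3 kcal/mol barrier above the complex of the two partners, in electronic energy at PBE0-D3(BJ)/def2-TZVP//B3LYP-D3(BJ)/def2-SVP in the gas phase. Beside it stands a reaction energy of 11.7 kcal/mol between the minima at the two ends of the path, in electronic energy at PBE0-D3(BJ)/def2-TZVP//B3LYP-D3(BJ)/def2-SVP in the gas phase. What separates this barrier from the first one? From B3LYP-D3(BJ)/def2-SVP to PBE0-D3(BJ)/def2-TZVP//B3LYP-D3(BJ)/def2-SVP the barrier, counted from the complex of the two partners, moves by 0.9 kcal/mol: the two values count as about the same; both barriers are in electronic energy in the gas phase.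

Two levels remain, M06-2X/6-31G(d) and M06-2X/6-311+G(d,p), with one functional and two basis sets. What does the first of them say? On those geometries it comes to a 38.0 kcal/mol barrier above the complex of the two partners, in electronic energy at M06-2X/6-31G(d)//B3LYP-D3(BJ)/def2-SVP in the gas phase, with a reaction energy of 10.8 kcal/mol between the minima at the two ends of the path, in electronic energy at M06-2X/6-31G(d)//B3LYP-D3(BJ)/def2-SVP in the gas phase. Measured against the starting level, what is the shift? From B3LYP-D3(BJ)/def2-SVP to M06-2X/6-31G(d)//B3LYP-D3(BJ)/def2-SVP the barrier, counted from the complex of the two partners, rises by 4.8 kcal/mol; both barriers are in electronic energy in the gas phase.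

What, then, of the second? On the same geometries it comes to a 38.6 kcal/mol barrier above the complex of the two partners, in electronic energy at M06-2X/6-311+G(d,p)//B3LYP-D3(BJ)/def2-SVP in the gas phase. The ends of the path lie at a reaction energy of 11.7 kcal/mol between the minima at the two ends of the path, in electronic energy at M06-2X/6-311+G(d,p)//B3LYP-D3(BJ)/def2-SVP in the gas phase. One shift is still open. From B3LYP-D3(BJ)/def2-SVP to M06-2X/6-311+G(d,p)//B3LYP-D3(BJ)/def2-SVP the barrier, counted from the complex of the two partners, rises by 5.4 kcal/mol; both barriers are in electronic energy in the gas phase.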